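`C/[N+:9]([O-:2])=[CH:1]/c1ccc(Cl)cc1.C/[CH:3]=[CH:8]/C=O`

Two bonds have to be made here: C1-C3 forms and O2-C8 forms. Nothing is broken outright. I write the whole thing down so I can see it: `C/[N+:9]([O-:2])=[CH:1]/c1ccc(Cl)cc1.C/[CH:3]=[CH:8]/C=O>>C[N:9]1[O:2][C@@H:8](C=O)[C@H:3](C)[C@@H:1]1c1ccc(Cl)cc1`.

Let me sort the atoms. One reactant is `C/[N+:9]([O-:2])=[CH:1]/c1ccc(Cl)cc1`. In it C1 is doubly bonded to N9. N9 carries a formal positive charge and a methyl group. O2 sits on N9 with a formal negative charge. C1 also bears the chlorophenyl ring. The other reactant is `C/[CH:3]=[CH:8]/C=O`. C3 and C8 are the two carbons of its double bond. C3 carries the methyl group. C8 carries the aldehyde group.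

Now the product, `C[N:9]1[O:2][C@@H:8](C=O)[C@H:3](C)[C@@H:1]1c1ccc(Cl)cc1`. I trace the ring: N9, O2, C8, C3, C1, and back to N9. That is a ring of five atoms as drawn. Two bookkeeping changes go with the ring closure. C1-N9 drops to a single bond. C3-C8 drops to a single bond. The oxygen no longer carries a charge, and neither does the nitrogen.

At the transition state the reacting atoms form a ring of five atoms. The arrangement is endo, and the enal is s-cis.

What is open? I put it as questions. Where on the path does the transition state lie? How high is it? And do the two new bonds change as a pair, or one after the other?

I need conventions in place. For energies: energies are given in electronic energy at B3LYP-D3(BJ)/def2-SVP in the gas phase, unless something else is named, and a barrier is counted from the complex of the two partners. For the bonds: bond orders are Wiberg bond orders in the IAO basis.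

I start at the reactant end. The thing to look at there is the pair of gaps, carbon to carbon and oxygen to carbon. The calculation finds that at 4% of the stretch of the path in which the bonds change the electronic energy at B3LYP-D3(BJ)/def2-SVP in the gas phase is 7.8 kcal/mol above the complex of the two partners, with C1-C3 at 2.66 Å (bond order 0.07), O2-C8 at 2.56 Å (0.05).

Next I want the top of the path. Where is it? In the computed path the transition state comes at 50% of the stretch of the path in which the bonds change. How high is it? The climb comes out as a 20.4 kcal/mol barrier in electronic energy above the complex of the two partners at B3LYP-D3(BJ)/def2-SVP in the gas phase. On the same geometries, the second method returns a 23.3 kcal/mol barrier in electronic energy above the complex of the two partners at ωB97M-V/def2-TZVP//B3LYP-D3(BJ)/def2-SVP in the gas phase.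

Now I move on, past the top, toward the product end. Again I look at the same two contacts. How long is each, and what bond order does each carry? On this side of the path, at 75% of the stretch of the path in which the bonds change the electronic energy at B3LYP-D3(BJ)/def2-SVP in the gas phase is 13.1 kcal/mol above the complex of the two partners, with C1-C3 at 1.66 Å (bond order 0.84), O2-C8 at 1.92 Å (0.57).

That leaves my last question. Two bonds, one ring closure. What is their sequence? I leave the answer to the bond orders followed along the whole path: along the path C1-C3 changes before O2-C8.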